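`c1coc([C:3]2=[CH:2][CH:7]=[CH:6][C@H:5]2[SiH3:4])c1`

Let me start with what is drawn. The central ring has five carbons. One of them is saturated, and it holds the silyl group. I label that carbon C5. On one side of it stands C3, which bears the furyl ring. The furyl ring has five atoms of its own, one of them oxygen. On the other side of C5 stands C6, which bears only hydrogen. C3 is doubly bonded to C2, C6 is doubly bonded to C7, and C2-C7 is a single bond. The starting structure is `c1coc([C:3]2=[CH:2][CH:7]=[CH:6][C@H:5]2[SiH3:4])c1`.

The silyl group has two neighbouring carbons to go to. I take path 2 now: `c1coc([C:3]2=[CH:2][CH:7]=[CH:6][C@H:5]2[SiH3:4])c1>>c1coc([C@@:3]2([SiH3:4])[CH:5]=[CH:6][CH:7]=[CH:2]2)c1`. Si4-C3 forms and Si4-C5 breaks. C5-C6 and C2-C7 rise to double bonds. C3-C2 and C7-C6 drop to single bonds. C3 then carries both the silyl group and the furyl ring.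

Now path 1: `c1coc([C:3]2=[CH:2][CH:7]=[CH:6][C@H:5]2[SiH3:4])c1>>c1coc([C:3]2=[CH:5][C@H:6]([SiH3:4])[CH:7]=[CH:2]2)c1`. Si4-C6 forms and Si4-C5 breaks. C5-C3 and C7-C2 rise to double bonds. C6-C7 and C2-C3 drop to single bonds. The furyl ring stays on C3, and C3 is then doubly bonded to C5.

Both paths break Si4-C5. They part at the carbon that receives silicon, and I call that carbon the terminus.

From the structures one would expect the terminus to make the difference. The forecaster reasoned that silicon would reach a bare ring carbon freely in path 1. It reasoned that the furyl ring would stay on a doubly bonded carbon there and keep its conjugation with the ring. In path 2 the forecaster expected silicon to arrive at the carbon that holds the furyl ring. The product there should have a quaternary carbon bearing both groups, with the furyl ring twisted out of conjugation. That product should lie above the product of path 1, and the transition state should feel a share of this penalty. The forecaster expected that path 1 would have the lower barrier, and it guessed a definite size for the gap.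

Unless something else is named, an energy here is an electronic energy at ωB97M-V/def2-TZVP on geometries from B3LYP-D3(BJ)/def2-SVP in the gas phase, and a barrier is counted from the reactant at its lowest located minimum. On the ordering of the two barriers, the blind forecast that path 1 would have the lower barrier holds: the barrier in electronic energy above the reactant at its lowest located minimum at ωB97M-V/def2-TZVP//B3LYP-D3(BJ)/def2-SVP in the gas phase on path 2, 15.4 kcal/mol, is higher than that on path 1, 13.6 kcal/mol. The blind forecast of 3.0 kcal/mol for the gap by which path 1 would lie below the other, both barriers taken in electronic energy above the reactant at its lowest located minimum at ωB97M-V/def2-TZVP//B3LYP-D3(BJ)/def2-SVP in the gas phase, came out 1.2 kcal/mol too large, which counts as a hit.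

I set the two barriers side by side. Path 1 is favoured over path 2, of the paths computed, and the barrier in electronic energy above the reactant at its lowest located minimum at ωB97M-V/def2-TZVP//B3LYP-D3(BJ)/def2-SVP in the gas phase of path 1 lies 1.8 kcal/mol below that of path 2.

Next I turn to the two sides of each reaction. The reaction energy in electronic energy between the separate, relaxed molecules of the two sides at ωB97M-V/def2-TZVP//B3LYP-D3(BJ)/def2-SVP in the gas phase on path 1, 0.9 kcal/mol, is lower than that on path 2, 6.0 kcal/mol.

Now the transition states themselves. Bond orders are Wiberg bond orders in the IAO basis and charges are IAO charges, at B3LYP-D3(BJ)/def2-SVP. The transition state is central in both paths.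

On path 2 I follow the two bonds at silicon. Si4-C3 has made 54% of its change in bond order at the transition state of path 2, and Si4-C5 has made 56% of its change in bond order. At the transition state of path 2, Si4-C5 and Si4-C3 are about equally far along.

Path 1 comes next, with its own forming bond. Si4-C6 has made 51% of its change in bond order at the transition state of path 1, and Si4-C5 has made 50% of its change in bond order.

One bond is common to both paths, and I can set it beside itself: the share of its change in bond order that Si4-C5 has made at the transition state of path 2, 56%, is larger than that at the transition state of path 1, 50%.

Charges are the next question. The two paths are about the same in the charge on Si4 and the charge on C5, all at the transition state. At the terminus I find C3 with a charge of -0.11 e at the transition state of path 2 and C6 with a charge of -0.25 e at the transition state of path 1.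

One comparison remains, on the barriers again. The barrier in electronic energy above the reactant at its lowest located minimum at B3LYP-D3(BJ)/def2-SVP in the gas phase on path 2, 18.2 kcal/mol, is higher than that on path 1, 15.5 kcal/mol.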